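`CC(C)O[C:8]1=[C:5](C(F)(F)F)[O:6][C:9](=[O:10])[C:1]1=[O:7]`

Start with the bonds O6-C9 and C9-C1, and read them in the reaction as drawn: `CC(C)O[C:8]1=[C:5](C(F)(F)F)[O:6][C:9](=[O:10])[C:1]1=[O:7]>>CC(C)O[C:8]([C:5](C(F)(F)F)=[O:6])=[C:1]=[O:7].[C-:9]#[O+:10]`. As drawn, from left to right, this step is a loss of carbon monoxide from a furan-2,3-dione to an alpha-oxoketene.

What are you looking at on the left? A ring of five atoms: C8, C5, O6, C9 and C1, four carbons and one oxygen. C8 and C5 share a double bond. C8 bears the isopropoxy group through its oxygen, and C5 bears the trifluoromethyl group. O6 links C5 to C9. C9 carries the carbonyl oxygen O10, C1 carries the carbonyl oxygen O7, and C9 and C1 are neighbours in the ring, with C1 bonded to C8 as well.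

Which bonds must break? The two that hold C9 in the ring, O6-C9 and C9-C1. No bond is drawn as forming between atoms that were apart.

What becomes of C9? It leaves with O10 as free carbon monoxide. C9-O10 rises to a triple bond, with a formal negative charge on C9 and a formal positive charge on O10.

And what is new in the open chain? O6-C5 rises to a double bond, which makes C5 a carbonyl carbon. C8-C5 drops to a single bond. C1-C8 rises to a double bond, and C1 now has double bonds on both sides, to C8 and to O7: it is the ketene carbon.

Both barriers count from the reactant at its lowest located minimum, at B3LYP-D3(BJ)/def2-SVP in the gas phase, with geometries and harmonic frequencies of that level; in this class one molecule passes through the saddle point. A barrier with zero-point energy is the electronic barrier plus the change in the energy that vibrations retain at absolute zero. This step has an electronic barrier of 30.4 kcal/mol; with zero-point energy it stands at 27.6 kcal/mol: a correction of -2.8 kcal/mol. Counted over 337 of the class's steps, the correction has a median of -2.8 kcal/mol; the middle four fifths reach from -3.0 kcal/mol to -2.6 kcal/mol; the step told here lies inside that range. With 2.8 kcal/mol taken off, the electronic barrier met the barrier with zero-point energy within 0.2 kcal/mol in at least four of five counted steps; the same serves for a further step of the class. Applied here the rule yields 27.6 kcal/mol, the calculation 27.6 kcal/mol; that leaves 0.0 kcal/mol, which is inside the margin.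

How often such an estimate holds was counted on some computed cases of the class; for further cases it may hold less often.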